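In `Br[c:3]1[cH:2][cH:4][cH:5]o1` the bromine sits on ring carbon C3, which is bonded to the ring oxygen and to C2. At the other side of that oxygen stands C5, which carries a hydrogen and is bonded to C4. In `C/[CH:6]=[CH:9]\C#N` the alkene carbon C6 bears a methyl group and its neighbour C9 bears a cyano group. The product `C[C@@H:6]1[C@H:9](C#N)[C@@H:5]2[CH:4]=[CH:2][C@@:3]1(Br)O2` shows what must happen. C3-C6 forms and C5-C9 forms. C3-C2 drops to a single bond, C4-C5 drops to a single bond, C6-C9 drops to a single bond, and C2-C4 rises to a double bond. At the transition state the reacting atoms form a ring of six atoms, and its shape is endo. How high is the barrier of this step, and what does the answer depend on? A convention is needed to begin with: the level is ωB97M-V/def2-TZVP//B3LYP-D3(BJ)/def2-SVP in the gas phase and the energies are given in electronic energy, unless something else is named; a barrier is counted from the separated molecules. For the saddle point the calculation gives a barrier of 19.7 kcal/mol in electronic energy above the separated molecules at ωB97M-V/def2-TZVP//B3LYP-D3(BJ)/def2-SVP in the gas phase. What happens when the kind of energy is changed? With the vibrations at their ground level included, the result is a barrier of 20.9 kcal/mol in electronic energy with zero-point energy above the separated molecules at ωB97M-V/def2-TZVP//B3LYP-D3(BJ)/def2-SVP in the gas phase. The enthalpy of activation is the difference in enthalpy between the transition state and the chosen starting point, that is, the electronic energy difference with zero-point and thermal terms added. Here it appears as a barrier of 20.2 kcal/mol in enthalpy above the separated molecules at ωB97M-V/def2-TZVP//B3LYP-D3(BJ)/def2-SVP in the gas phase. The free energy comes next, and the computed value is a barrier of 34.5 kcal/mol in free energy (harmonic, 1 atm) above the separated molecules at ωB97M-V/def2-TZVP//B3LYP-D3(BJ)/def2-SVP in the gas phase. How are the low vibrational modes to be handled? The alternative treatment leads to a barrier of 34.8 kcal/mol in free energy (low modes after Grimme, 1 atm) above the separated molecules at ωB97M-V/def2-TZVP//B3LYP-D3(BJ)/def2-SVP in the gas phase. Which standard state is meant? With the harmonic treatment and the other standard state the same saddle point has a barrier of 32.6 kcal/mol in free energy (harmonic, 1 M) above the separated molecules at ωB97M-V/def2-TZVP//B3LYP-D3(BJ)/def2-SVP in the gas phase. From where is the count taken? The two molecules form a complex ahead of the saddle point, and this complex is a starting point of its own. Counting from it yields a barrier of 25.1 kcal/mol in electronic energy above the complex of the two partners at ωB97M-V/def2-TZVP//B3LYP-D3(BJ)/def2-SVP in the gas phase. In free energy the corresponding quantity is a barrier of 28.8 kcal/mol in free energy (harmonic, 1 atm) above the complex of the two partners at ωB97M-V/def2-TZVP//B3LYP-D3(BJ)/def2-SVP in the gas phase. How far apart do the two zeros lie at the level of the geometry? There, counted from the complex of the two partners the barrier in electronic energy at B3LYP-D3(BJ)/def2-SVP in the gas phase is 6.8 kcal/mol higher than counted from the separated molecules. One caution: in a basis of this size each partner borrows the other's basis functions once the two are close, which lowers the complex and the transition state by a few kcal/mol against the separated molecules (basis-set superposition).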